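`C[C:2]1=[C:1](F)[CH2:3][S:5](=O)(=O)[CH2:4]1>>C[C:2]([C:1](F)=[CH2:3])=[CH2:4].O=[S:5]=O`

`C[C:2]1=[C:1](C2OCCO2)[CH2:3][S:5](=O)(=O)[CH2:4]1>>C[C:2]([C:1](C1OCCO1)=[CH2:3])=[CH2:4].O=[S:5]=O`

The two reactions drawn here belong to one class: read from left to right, each is a cheletropic loss of sulfur dioxide from a 3-sulfolene to a diene.

One group separates the two structures: C1 carries a fluorine atom in the fluoro member and a 1,3-dioxolan-2-yl group in the 1,3-dioxolan-2-yl member. That group is a saturated five-membered ring with two oxygen atoms, attached through the carbon between them. The rest of the drawing is common to both. Each reactant is a five-membered ring of C1, C2, C4, S5 and C3, with a double bond between C1 and C2 and a methyl group on C2. The sulfur atom S5 bears two doubly bonded oxygen atoms and links the methylene carbons C3 and C4. Two bonds break, C3-S5 and C4-S5, and none forms. C1-C2 drops to a single bond, C3-C1 rises to a double bond, and C2-C4 rises to a double bond. The varied group stands on C1, which holds no bond to S5; C1 is next to C3, an end of the breaking bond C3-S5. The bonds within the varied group stay intact. The products are sulfur dioxide, made of S5 and its two oxygen atoms, and an open-chain diene with methylene ends at C3 and C4, the methyl group on C2 and the varied group on C1.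

Either member's barrier starts from the reactant at its lowest located minimum; the barriers are given in electronic energy, in the gas phase; one set of geometries, from B3LYP-D3(BJ)/def2-SVP, serves both levels; which barrier is the lower is said only for gaps over 1.0 kcal/mol.

For the fluoro member the barrier at B3LYP-D3(BJ)/def2-SVP is 20.0 kcal/mol, for the 1,3-dioxolan-2-yl member it is 19.2 kcal/mol; with 0.8 kcal/mol between the two, the barriers are too close to call.

At B3LYP-D3(BJ)/def2-TZVP the barrier is 25.7 kcal/mol for the fluoro member and 27.1 kcal/mol for the 1,3-dioxolan-2-yl member; the gap is 1.4 kcal/mol, and the lower barrier is the fluoro member's.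

The change from B3LYP-D3(BJ)/def2-SVP to B3LYP-D3(BJ)/def2-TZVP moves the fluoro member's barrier by +5.7 kcal/mol and the 1,3-dioxolan-2-yl member's by +7.9 kcal/mol; the 1,3-dioxolan-2-yl member's barrier less the fluoro member's makes a gap of -0.8 kcal/mol before the change and of +1.4 kcal/mol after, a move of 2.2 kcal/mol.

Among 397 counted pairs that 293 reactions of the class form, a single barrier moves by a median of 5.1 kcal/mol, the gap of a pair by a median of 0.5 kcal/mol, signs left aside; eight of ten gaps stay within 1.2 kcal/mol; the order that is called at B3LYP-D3(BJ)/def2-SVP, in 225 pairs, stands at B3LYP-D3(BJ)/def2-TZVP in 183, is turned round in none and is too close to call in 42; this pair is among those counted.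

Where a further pair of the class comes in, carry the gap over from B3LYP-D3(BJ)/def2-SVP to B3LYP-D3(BJ)/def2-TZVP unchanged and allow 1.2 kcal/mol, which covers eight cases of ten; against a gap's 0.5 kcal/mol, a barrier's own median move is 5.1 kcal/mol: twice as much or more; what is counted is what the change of level does to a pair's gap, not the error of either level.

Worked on this pair: a move of 2.2 kcal/mol, beyond the allowance of 1.2 kcal/mol; and an order that cannot be called at B3LYP-D3(BJ)/def2-SVP is called at B3LYP-D3(BJ)/def2-TZVP: the lower barrier is the fluoro member's.

How often such an estimate holds was counted on some computed cases of the class; for further cases it may hold less often.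

The barriers are better taken from ωB97M-V/def2-TZVP, which on the same geometries gives 33.9 kcal/mol for the fluoro member and 35.4 kcal/mol for the 1,3-dioxolan-2-yl member.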